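The bonds to be made and broken can be read from the labelled reaction: `C1CC([C:9]2([N+:4](=[O:5])[O-:6])CCCC[CH2:7]2)C1>>[O:5]=[N:4][OH:6].C1CC([C:9]2=[CH:7]CCCC2)C1`. The step drawn here, read from left to right, is a five-centre loss of nitrous acid from a nitroalkane. H7-O6 forms, while H7-C7 and C9-N4 break. The reactant is a cyclohexane ring with two substituents on one carbon, C9: a nitro group, attached through N4, and a cyclobutyl ring. C9 bears no hydrogen. Its ring neighbour C7 is a methylene carbon and holds H7. In the nitro group, N4 carries the formal positive charge, O5 is drawn with a double bond to N4, and O6 carries the formal negative charge. O6 is the oxygen that receives H7. In the hydrocarbon product, C7-C9 rises to a double bond and the six-membered ring is a cyclohexene; C9 now bears the cyclobutyl ring and C7 one hydrogen. The other product is neutral nitrous acid, with the former H7 on O6. Geometries from B3LYP-D3(BJ)/def2-SVP; on them electronic energies in the gas phase, barriers from the reactant at its lowest located minimum. +2.2 kcal/mol: by so much this step's barrier moves from B3LYP-D3(BJ)/def2-SVP, 46.6 kcal/mol, to ωB97M-V/def2-TZVP, 48.8 kcal/mol. The median move among 94 steps of its class computed alike is +3.1 kcal/mol; between +2.5 kcal/mol and +4.5 kcal/mol fall eight of ten moves: this step lies under the lower end of that span. Take what B3LYP-D3(BJ)/def2-SVP gives for the barrier of a next step computed alike, add the class's median, and the result estimates the ωB97M-V/def2-TZVP barrier within an allowance of 1.4 kcal/mol: eight of ten or more of the counted steps lay inside. With nothing added this step's barriers at B3LYP-D3(BJ)/def2-SVP and at ωB97M-V/def2-TZVP lie 2.2 kcal/mol apart; the sum with the median is 49.7 kcal/mol, 0.9 kcal/mol the distance left: within the allowance; that allowance is the span's longer side from the median: a step can lie beyond the end nearer the median and within the allowance. This step belongs to the 94 steps counted.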